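`[H]/N=C(/C[C:2](=C)[CH:7]=O)[NH2:5]`

Take the drawing as it stands and read the groups around the reacting atoms. C2 is an alkene carbon: a double bond joins it to a methylene end, and it also carries the formyl group, whose carbon is C7, and a methylene link to the amidine carbon. N5 is the amino nitrogen of that amidine, and it carries H5. Two carbons lie between C2 and N5 along the chain. Here is the reaction: `[H]/N=C(/C[C:2](=C)[CH:7]=O)[NH2:5]>>[H]/N=C(/C[CH:2]=C)[NH:5][CH:7]=O`.

What has to happen? C2-H5 and N5-C7 form. N5-H5 and C2-C7 break. The formyl group moves from C2 to N5, and H5 moves from N5 to C2. At the transition state the reacting atoms C2, C7, N5 and H5 make up a ring of four atoms.

What would you expect from these structures alone? The forecaster reasoned that C7 should be an electrophile and, mistakenly, that N5 should be a strong nucleophile (in an amidine the amino lone pair is delocalised, and the imino nitrogen is the more nucleophilic one). It reasoned that the lone pair on N5 would attack C7 first. Only then should C2-C7 lengthen, and that would leave C2 basic enough to pull H5 off N5. The forecaster concluded that the path would run in two stages, with N5-C7 changing before C2-C7. It judged the transition state central overall. The forecaster argued that an exchange among four centres should be expensive, and it guessed a figure for the barrier.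

Now for the calculation. Unless something else is named, an energy here is an electronic energy at B3LYP-D3(BJ)/def2-SVP in the gas phase, and a barrier is counted from the minimum at the reactant end of the path. Bond orders are Wiberg bond orders in the IAO basis and charges are IAO charges.

Look at the atoms N5 and C7 and at the bond C2-C7. At 25% of the stretch of the path in which the bonds change the electronic energy at B3LYP-D3(BJ)/def2-SVP in the gas phase is 42.4 kcal/mol above the minimum at the reactant end of the path, with C2-H5 at 2.21 Å (bond order 0.01), N5-C7 at 1.84 Å (0.38), N5-H5 at 1.02 Å (0.88), C2-C7 at 1.71 Å (0.84).

Where does the transition state lie? The transition state lies at 48% of the stretch of the path in which the bonds change. The blind forecast that the transition state would be central holds: judged by how far the bond changes have come at the transition state, 49% on average (under 40% early, over 60% late), the transition state is central; the per cent of the stretch says where it lies on the way, which is another measure.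

And do the bonds change together or one after the other? Along the path N5-H5 and C2-H5 change together. Now take the pair N5-C7 and C2-C7. N5-C7 and C2-C7 are about equally far along at the transition state. On the sequence of these two bonds, the blind forecast that N5-C7 would change before C2-C7 along the path has the numbers leaning for it: the bond orders early on the path put N5-C7 ahead, though not by enough on every measure for a firm call. The shape of the path comes next: the forecast that the path would run in two stages does not hold: the path has a single stage.

How high is the barrier? The calculation gives a barrier of 85.7 kcal/mol in electronic energy above the minimum at the reactant end of the path at ωB97M-V/def2-TZVP//B3LYP-D3(BJ)/def2-SVP in the gas phase. Beside it stands a barrier of 82.5 kcal/mol in electronic energy above the minimum at the reactant end of the path at B3LYP-D3(BJ)/def2-SVP in the gas phase. The blind forecast of 45.0 kcal/mol for the barrier in electronic energy above the minimum at the reactant end of the path at B3LYP-D3(BJ)/def2-SVP in the gas phase lies 37.5 kcal/mol under the calculated value.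

Beyond the transition state, look again at C2-H5, N5-H5 and C2-C7. At 76% of the stretch of the path in which the bonds change the electronic energy at B3LYP-D3(BJ)/def2-SVP in the gas phase is 39.6 kcal/mol above the minimum at the reactant end of the path, with C2-H5 at 1.08 Å (bond order 0.87), N5-C7 at 1.52 Å (0.90), N5-H5 at 1.92 Å (0.02), C2-C7 at 2.20 Å (0.12). The point at 76% of that stretch is not the path's end: its energy stands 45.8 kcal/mol above the minimum at the product end of the path. The step comes out with a reaction energy of -6.2 kcal/mol in electronic energy between the minima at the two ends of the path at B3LYP-D3(BJ)/def2-SVP in the gas phase.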